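Question: for the endo ring closure `Cl/[CH:4]=[CH:3]/[CH:9]=[CH2:8].O=C(C(F)(F)F)[CH:7]=[CH2:2]>>O=C(C(F)(F)F)[C@H:7]1[C@@H:4](Cl)[CH:3]=[CH:9][CH2:8][CH2:2]1`, with the ketone carbonyl group s-cis to the reacting double bond beside it, what do the drawn structures suggest for the barrier, the two new bond lengths and the position of the transition state, and what does the calculation return?

The forecaster thought of a cycloaddition in which a four-carbon unit and a two-carbon unit join in one transition state. The structures as drawn show what has to happen. C8-C2 forms and C4-C7 forms, so a six-membered carbocycle closes. C4 bears the chlorine, and C7 bears the trifluoromethyl ketone group. C8 and C2 are methylene ends.

On the lengths, the forecaster reasoned that two unsubstituted terminal carbons should join easily, so that their contact would be the tighter one at the saddle point. It reasoned that C4 and C7 each carry a substituent, and that C7 would take up negative charge toward the carbonyl group, so that this second bond should trail and stay long. On the barrier, the forecaster argued that the trifluoromethyl ketone should make the alkene a strong acceptor and should bring the climb below that of unactivated partners. The chlorine was thought to temper the donor ability of the four-carbon unit only slightly. On the position, the forecaster expected a strongly exothermic reaction with forming bonds still long at the saddle point, so the transition state should lie early.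

Now the calculation. For the names used from here on, partner A is `[CH2:8]=[CH:9]/[CH:3]=[CH:4]/Cl`, which bears C3, C4, C8 and C9, and partner B is `[CH2:2]=[CH:7]C(=O)C(F)(F)F`, which bears C2 and C7. At the optimised saddle point the reacting atoms form a ring of six atoms, and the vibrational analysis returns a single imaginary frequency of 437i cm-1. The methylene ends come first in this answer: the geometry has a C8-C2 distance of 2.01 Å at the transition state. The forecast of 2.10 Å for C8-C2 is 0.09 Å longer than the calculated value and counts as a hit. The substituted pair is next, and here the structure shows a C4-C7 distance of 2.81 Å. For this contact, the forecast of 2.45 Å for C4-C7 is 0.36 Å shorter than the calculated value. The motion along the imaginary mode is divided between the two contacts: C8-C2 makes up 95% of the stretching of the two forming bonds in the imaginary mode, and C4-C7 makes up 5% of the stretching of the two forming bonds in the imaginary mode. As to the course of the whole path, the path runs in two stages through a single transition state, with no minimum between them.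

The orbital energies speak to the direction of electron flow: the gap from the HOMO of partner B to the LUMO of partner A at B3LYP-D3(BJ)/def2-SVP, 6.7 eV, is larger than the gap from the HOMO of partner A to the LUMO of partner B at B3LYP-D3(BJ)/def2-SVP, 3.8 eV. A convention is needed for what comes next: by bond order is meant the Wiberg bond order in the IAO basis, by charge the IAO charge, at B3LYP-D3(BJ)/def2-SVP. Across the two fragments, partner A has given up 0.19 e of charge at the transition state.

The height of the climb is the next item. As a convention, energies are given in electronic energy at ωB97M-V/def2-TZVP//B3LYP-D3(BJ)/def2-SVP in the gas phase, unless something else is named, and a barrier is counted from the separated molecules. At the geometry level the climb can be taken apart: the 15.0 kcal/mol of electronic energy to distort partner A, the 12.4 kcal/mol of electronic energy to distort partner B and the electronic interaction energy of -22.8 kcal/mol between them add up to the barrier of 4.6 kcal/mol in electronic energy above the separated molecules at B3LYP-D3(BJ)/def2-SVP in the gas phase. The single-point energy on that geometry yields a barrier in electronic energy above the separated molecules at ωB97M-V/def2-TZVP//B3LYP-D3(BJ)/def2-SVP in the gas phase that comes to 12.7 kcal/mol. Against this number, the blind forecast of 16.0 kcal/mol for the barrier in electronic energy above the separated molecules at ωB97M-V/def2-TZVP//B3LYP-D3(BJ)/def2-SVP in the gas phase lies 3.3 kcal/mol over the calculated value. The whole step comes with a -46.5 kcal/mol reaction energy in electronic energy between the separate, relaxed molecules of the two sides at ωB97M-V/def2-TZVP//B3LYP-D3(BJ)/def2-SVP in the gas phase.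

What remains is how far bonding has come at the saddle point. Bond by bond, C8-C2 stands at 48% of its change in bond order at the transition state, and C4-C7 stands at 13% of its change in bond order. Over the pair, the two forming bonds have made 30% of their change in bond order on average. On the place of the saddle point along the path: the blind forecast that the transition state would be early holds: this is an early transition state.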